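In `Fc1ccc([N:7]=[N+:5]=[N-:8])cc1.C[C:3]([N+](=O)[O-])=[CH2:4]>>C[C@@:3]1([N+](=O)[O-])[N:8]=[N:5][N:7](c2ccc(F)cc2)[CH2:4]1`, a phenyl ring with fluorine in the para position sits on N7 of the azide, while C3 of the alkene carries a methyl group and a nitro group, and C4 is the unsubstituted methylene end of that alkene.

As drawn, from left to right, this step is a 1,3-dipolar cycloaddition of an azide to an alkene.

The azide `[N-:8]=[N+:5]=[N:7]c1ccc(F)cc1` is a chain of three nitrogens, N7, N5 and N8, with a formal positive charge on the central N5 and a formal negative charge on the terminal N8, which is bonded to N5 alone. The alkene `[CH2:4]=[C:3](C)[N+](=O)[O-]` has its double bond between C4 and C3, with both substituents on the one carbon, C3. The right side holds a single molecule, `C[C@:3]1([N+](=O)[O-])[CH2:4][N:7](c2ccc(F)cc2)[N:5]=[N:8]1`, built on a five-membered ring of two carbons and three nitrogens. Two bonds are new on the product side: N7-C4 forms, joining the nitrogen that bears the phenyl ring to the methylene carbon, and N8-C3 forms, joining the terminal nitrogen to the carbon that bears the nitro group. No bond breaks outright and no atom leaves. The N7-N5 bond drops to a single bond, and the C4-C3 bond drops to a single bond. In the ring, a double bond joins N5 and N8, and the formal charges that N5 and N8 carried in the azide are gone. C3 is bonded to four different partners, the methyl carbon, the nitro nitrogen, N8 and C4, and it is drawn with one defined configuration.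

The comparison is of electronic energies in the gas phase; the geometries come from B3LYP-D3(BJ)/def2-SVP and stay the same at both levels; by reaction energy is meant the difference between the separate, relaxed molecules of the two sides.

At B3LYP/def2-SVP this step's reaction energy is -19.9 kcal/mol; at B3LYP-D3(BJ)/def2-SVP it is -26.8 kcal/mol; that is a shift of -6.9 kcal/mol.

Over 636 counted steps of this class, the shift has its median at -7.5 kcal/mol; -9.2 kcal/mol to -6.0 kcal/mol holds eight of ten; this step is among those counted and lies inside that span.

On a further step of the class, the class's rule gives its reaction energy at B3LYP-D3(BJ)/def2-SVP as the one at B3LYP/def2-SVP less 7.5 kcal/mol, allowing 1.7 kcal/mol, that span's farthest reach from its median; the margin tells how well the one level can stand in for the other in this class, not how accurate either is.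

For this step the rule yields -19.9 kcal/mol less 7.5 kcal/mol, that is -27.4 kcal/mol, where B3LYP-D3(BJ)/def2-SVP gives -26.8 kcal/mol; 0.6 kcal/mol apart, inside the margin.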